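The first thought on seeing `CC[CH2:9]/[CH:2]=[CH:11]\[CH:5]=[CH:8]/[C:3](C(=O)OC)=[CH2:1]>>CC\[CH:9]=[CH:2]/[CH:11]=[CH:5]\[CH:8]=[C:3](\C(=O)OC)[CH3:1]` would be of one hydrogen travelling the length of a chain. The step drawn here, read from left to right, is a [1,7]-sigmatropic hydrogen shift.

The drawing is easy to read. H9 sits on C9, the saturated carbon that carries the ethyl group. From C9 the chain runs through C2, C11, C5, C8 and C3 to C1, the methylene end, which makes seven carbons from one end to the other. The ester group hangs on C3. The H9-C9 bond breaks and the H9-C1 bond forms. C9-C2, C11-C5 and C8-C3 rise to double bonds, and C2-C11, C5-C8 and C3-C1 drop to single bonds. The ethyl group stays on C9 and the ester group stays on C3.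

The forecaster pictured the chain twisting into a helix to bring C9 and C1 near each other. It reasoned that the cis double bonds of the reactant would allow this approach. It thought that the twist should cost some energy. It judged that the delocalized electrons of the shifting array should pay part of that back. The forecaster argued that the ester group would take up electron density as the hydrogen left, and that this should ease the climb compared with an unsubstituted chain. The forecaster inferred a figure for the barrier from weighing these costs and gains.

The forecaster assumed that H9 would be shared roughly evenly between C9 and C1 at the transition state. It expected a strongly downhill step, since conjugation would be extended along the chain. It reasoned that such a step should lean somewhat toward the reactant. That lean would leave the forming bond to C1 a little longer than the breaking bond to C9, and both should be stretched well past a normal carbon-hydrogen bond. The forecaster inferred one length for each of the two bonds from this reasoning. The forecaster concluded that the transition state would be central.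

Now to the calculation. Barriers are counted from the reactant at its lowest located minimum; unless something else is named they are given in electronic energy, in the gas phase, at ωB97M-V/def2-TZVP//B3LYP-D3(BJ)/def2-SVP. For the balance between the two sides of the step, the calculation has a reaction energy in electronic energy between the separate, relaxed molecules of the two sides at ωB97M-V/def2-TZVP//B3LYP-D3(BJ)/def2-SVP in the gas phase that comes to -6.7 kcal/mol. The climb on the way across is a 22.0 kcal/mol barrier in electronic energy above the reactant at its lowest located minimum at ωB97M-V/def2-TZVP//B3LYP-D3(BJ)/def2-SVP in the gas phase. The blind forecast of 22.0 kcal/mol for the barrier in electronic energy above the reactant at its lowest located minimum at ωB97M-V/def2-TZVP//B3LYP-D3(BJ)/def2-SVP in the gas phase came out exactly right, which counts as a hit.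

The optimised transition state has a single imaginary frequency of 1233i cm-1, and the path has a single stage.

Next comes the bond that H9 leaves, which starts out with H9-C9 at 1.11 Å at the reactant end of the path. The transition state has H9-C9 at 1.36 Å at the transition state, and the forecast of 1.40 Å for H9-C9 came out 0.04 Å too long, which counts as a hit. On the receiving side, the finished bond appears with H9-C1 at 1.10 Å at the product end of the path. The transition state shows H9-C1 at 1.35 Å at the transition state, and the forecast of 1.47 Å for H9-C1 came out 0.12 Å too long. Side by side, H9-C1 at the transition state, 1.35 Å, and H9-C9, 1.36 Å, are about the same.

By bond order is meant the Wiberg bond order in the IAO basis, by charge the IAO charge, at B3LYP-D3(BJ)/def2-SVP. The two bonds to hydrogen appear as H9-C1 with a bond order of 0.46 at the transition state and H9-C9 with a bond order of 0.45. In the chain stand C9-C2 with a bond order of 1.29, C11-C5 with a bond order of 1.35 and C8-C3 with a bond order of 1.34. Beside them in the chain stand C2-C11 with a bond order of 1.52, C5-C8 with a bond order of 1.49 and C3-C1 with a bond order of 1.33.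

Back at the hydrogen, H9-C9 has made 51% of its change in bond order, and H9-C1 has made 48% of its change in bond order. Counting the pair as one, the two forming and breaking bonds have made 50% of their change in bond order on average. Turning to the motion across the barrier top, of the stretching of the two forming and breaking bonds in the imaginary mode, H9-C9 makes up 51%. At the transition state, H9-C9 and H9-C1 are about equally far along. On the look of the transition state as a whole, the blind forecast that the transition state would be central holds: this is a central transition state.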